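`COC[C@@H:8]1[CH:5]=[CH:2][CH2:1][O:9][S@:6]1=O>>COC/[CH:8]=[CH:5]/[CH:2]=[CH2:1].O=[S:6]=[O:9]`

`C[C@@H:8]1[CH:5]=[CH:2][CH2:1][O:9][S@:6]1=O>>C/[CH:8]=[CH:5]/[CH:2]=[CH2:1].O=[S:6]=[O:9]`

The two reactions shown share their class: either one, taken from left to right as drawn, is a retro-hetero-Diels-Alder loss of sulfur dioxide from a sultine to a diene.

A single group separates the two structures: the methoxymethyl member carries a methoxymethyl group on C8 where the methyl member carries a methyl group. On the left-hand side of each reaction stands one six-membered ring, closed through C8, C5, C2, C1, O9 and S6, with a double bond between C5 and C2 and a second oxygen doubly bonded to S6. On the right-hand side stand two molecules: a diene with the carbons C8, C5, C2 and C1 in a row, and sulfur dioxide, which holds S6 and O9. The bond changes are the same for both members. C8-S6 breaks and C1-O9 breaks, which opens the ring at two places. C8-C5 rises to a double bond, and C2-C1 rises to a double bond. C5-C2 drops to a single bond. O9-S6 rises to a double bond. The changed group stands directly on C8, an atom whose bonds change, on both sides of each reaction: on the left C8 is the ring carbon bonded to S6, and on the right C8 is one end of the diene, with C1 as the methylene end at the other.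

Structures are not part of the comparison: reactants and products are those of B3LYP-D3(BJ)/def2-SVP, and so are the harmonic frequencies; for both members the reaction energy is taken between the separate, relaxed molecules of the two sides, right-hand side less left-hand side; the level B3LYP-D3(BJ)/def2-SVP and the gas phase are common to the four reaction energies; reaction energies are ranked with their signs, the more negative being the lower, and not ranked at 1.0 kcal/mol or less apart; the conditions behind a free energy are an ideal gas at 1 atm for each molecule, and 298.15 K; both reactions split one molecule into two; the entropy gained with the new free motion enters only the free energy, with a minus sign. For the reaction energy in electronic energy the calculation returns 15.2 kcal/mol for the methoxymethyl member and 14.0 kcal/mol for the methyl member: a difference of 1.2 kcal/mol, and the methyl member lies lower. The reaction energies in free energy are -1.7 kcal/mol (the methoxymethyl member) and -2.9 kcal/mol (the methyl member); the difference comes to 1.2 kcal/mol, and the lower value belongs to the methyl member. On paper, the methyl member's reaction forwards and the methoxymethyl member's backwards add up to an exchange, whose energy is the methyl member's reaction energy less the methoxymethyl member's. On going from electronic energy to free energy the reaction energy of the methoxymethyl member shifts by -16.9 kcal/mol, the one of the methyl member by -16.9 kcal/mol: the difference stays at -1.2 kcal/mol, the same to the tenth. Within the class (240 counted pairs from 221 reactions), a pair's difference changes by a median of 0.4 kcal/mol, against 16.3 kcal/mol for a reaction energy alone, both as sizes; in eight pairs out of ten the change is 0.7 kcal/mol or less; ranking is possible in electronic energy for 132 pairs: in free energy the ranking comes out the same in 121, opposite in none, too close to call in 11; this pair is part of that count. For a pair of the class that was not counted, carry the difference in electronic energy over unchanged; eight times out of ten the difference in free energy lies within 0.7 kcal/mol of that; the lower member stays the lower in 121 of 132 pairs that can be ranked; the 0.4 kcal/mol of a difference compares with 16.3 kcal/mol for a reaction energy on its own: at least double; the 0.7 kcal/mol reflects how the differences scatter, not how accurate the harmonic treatment is. In this pair the difference is the same to the tenth at both settings, within the rule's 0.7 kcal/mol; and the methyl member keeps the lower reaction energy from electronic energy to free energy.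

How often such an estimate holds was counted on some computed cases of the class; for further cases it may hold less often.

The def2-SVP basis is too small for the bonds of oxidised sulfur. The electronic reaction energies are better taken from ωB97M-V/def2-TZVP, which on the same geometries gives +8.7 kcal/mol for the methoxymethyl member and +7.9 kcal/mol for the methyl member.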